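`C/[N:4]=[N:9]/[N:7]=[C:6](\C)N`

Student: What happens to this four-membered ring closure when the hydrogen on N4 is swapped for a methyl group?

Tutor: Begin with the single change. The methyl member starts from `C/[N:4]=[N:9]/[N:7]=[C:6](\C)N` and the hydrogen member from `[H]/[N:4]=[N:9]/[N:7]=[C:6](\C)N`. Read the chain in both drawings: N4 is doubly bonded to N9, N9 is singly bonded to N7, and N7 is doubly bonded to C6, which carries a methyl group and an amino group. The varied group sits directly on N4, and N4 is one of the two atoms that gain a bond.

Now read the products, `C[N:4]1[N:9]=[N:7][C:6]1(C)N` and `C[C:6]1(N)[NH:4][N:9]=[N:7]1`. The chain ends meet, and C6-N4 forms. That closes a ring of four atoms, made of N4, N9, N7 and C6. Within the ring, C6-N7 drops to a single bond, N9-N7 rises to a double bond, and N9-N4 drops to a single bond.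

That leaves several things open. How high is the climb to the saddle point in each case? How close have the two chain ends come there? Where along the path does the saddle point lie, and where does the step end in energy?

A convention comes before any energy: barriers are counted from the minimum at the reactant end of the path; unless something else is named they are given in electronic energy, in the gas phase, at ωB97M-V/def2-TZVP//B3LYP-D3(BJ)/def2-SVP. For the climb, the calculation gives a plain comparison: from the hydrogen member to the methyl member the barrier in electronic energy above the minimum at the reactant end of the path at ωB97M-V/def2-TZVP//B3LYP-D3(BJ)/def2-SVP in the gas phase goes up by 1.2 kcal/mol, from 22.5 kcal/mol to 23.7 kcal/mol.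

Next, look at the two transition states and judge for yourself what you see. The varied group stands on N4. The bond to ask about is C6-N4, the only new one. The calculation finds that C6-N4 at the transition state of the hydrogen member, 1.92 Å, and that bond at the transition state of the methyl member, 1.93 Å, are about the same. As for the place of the saddle point along the path, the transition state is central in both members.

Then the end of the step, the closed ring against the open chain. According to the calculation, the reaction energy in electronic energy between the minima at the two ends of the path at ωB97M-V/def2-TZVP//B3LYP-D3(BJ)/def2-SVP in the gas phase for the hydrogen member, 10.8 kcal/mol, is lower than that for the methyl member, 12.1 kcal/mol.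

One more pair of values lets you see what the geometries' own method makes of the climb. For one case the calculation gives a barrier for the hydrogen member of 24.2 kcal/mol in electronic energy above the minimum at the reactant end of the path at B3LYP-D3(BJ)/def2-SVP in the gas phase. For the other it gives a barrier for the methyl member of 24.3 kcal/mol in electronic energy above the minimum at the reactant end of the path at B3LYP-D3(BJ)/def2-SVP in the gas phase.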